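`O=[C:3]=[CH:8]F.CC(C)(C)OC[CH:1]=[O:4]`

Two new bonds close the ring in this step: C8-C1 forms between the end carbon of the ketene and the formyl carbon of the aldehyde, and C3-O4 forms between the central carbon of the ketene and the formyl oxygen. In the same step, C8-C3 drops to a single bond and C1-O4 drops to a single bond. No atom is lost: every atom of the two starting molecules reappears in the product.

The ketene is fluoroketene, `O=[C:3]=[CH:8]F`. Its central carbon C3 carries the terminal oxygen, and its end carbon C8 carries one fluorine and one hydrogen. The aldehyde is tert-butoxyacetaldehyde, `CC(C)(C)OC[CH:1]=[O:4]`. Its formyl carbon C1 carries one hydrogen and is attached to a methylene carbon. That methylene carbon carries an ether oxygen, which in turn carries a tert-butyl group, so the ether oxygen is separated from C1 by the methylene carbon.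

The product is `CC(C)(C)OC[C@H:1]1[C@H:8](F)[C:3](=O)[O:4]1`. It contains a four-membered ring made of three carbons and one oxygen. Going round this ring, the atoms run C1, C8, C3, O4 and back to C1. C3 is now the carbonyl carbon of a cyclic ester: it still carries its terminal oxygen, and O4 is the ring oxygen of the ester. C8 still carries its fluorine and hydrogen and stands between C3 and C1. C1 still carries its hydrogen and now bears the whole side chain of methylene carbon, ether oxygen and tert-butyl group, unchanged. The fluorine and the side chain therefore sit on neighbouring ring carbons. As drawn, C8 and C1 are both stereocentres, each with four different groups.

This reaction's class has a card, which rests on 30 reactions of our own computing; each is, as drawn, a [2+2] cycloaddition of a ketene with a carbonyl compound to a beta-lactone, and has a path that joins its two ends; all of them pair a monosubstituted ketene with an aliphatic aldehyde, vary in the group on the ketene's end carbon and in the group on the methylene carbon beside the formyl group, and have a halogen and a group bound through O, N, S or Se as their varied groups. Energies are electronic energies at ωB97M-V/def2-TZVP//B3LYP-D3(BJ)/def2-SVP in the gas phase; a barrier counts from the separated molecules. On the card the middle eight tenths of the barriers run from 10.9 kcal/mol to 19.7 kcal/mol, around a median of 16.5 kcal/mol. The card's test on itself: each member is left out in turn and given the median of the others; the mean absolute error is 3.2 kcal/mol, and 40% of the estimates lie within two kcal/mol. For this reaction the estimate, the median of the other members, is 16.7 kcal/mol. The barrier from the calculation itself is 11.5 kcal/mol. Among the card's barriers this one lies inside the span that holds eight of ten. The estimate came out 5.2 kcal/mol too high, a miss larger than the card's mean error of 3.2 kcal/mol. At the saddle point, for C8-C1 eight of ten of the card's reactions have 2.22 Å to 2.50 Å, the card estimates 2.35 Å, and the calculation gives 2.49 Å; for C3-O4 eight of ten of the card's reactions have 1.63 Å to 1.90 Å, the card estimates 1.79 Å, and the calculation gives 1.73 Å. Judged by how far the bond changes have come, the transition state is early.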